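Groups at the reacting atoms, straight off the drawing of `CC(=O)OC[n:3]1[n:7][n:2][c:5](-c2ccccc2)[n:6]1>>CC(=O)OC[N-:3][N+:6]#[C:5]c1ccccc1.[N:7]#[N:2]`: a phenyl ring sits on C5, and N3 carries a methylene group whose other neighbour is the single-bonded oxygen of an acetate ester. As drawn, from left to right, this step is a loss of dinitrogen from a 2-substituted tetrazole to a nitrile imine. On the left stands one neutral molecule with no formal charges, built on a five-membered ring of four nitrogens and one carbon. The ring runs N3, N7, N2, C5, N6 and back to N3, which puts the adjacent pair N7 and N2 between N3 and C5. The carbonyl carbon of the ester is three bonds from N3. On the right stand two molecules. One is dinitrogen, made of N7 and N2. The other is an open chain, also neutral overall, with a formal negative charge on N3 and a formal positive charge on N6. In that chain N3 has two neighbours, the methylene group and N6, and C5 has two neighbours, N6 and the phenyl ring. C5-N2 breaks. N3-N7 breaks. No pair of atoms is newly bonded on the product side. C5-N6 rises to a triple bond as drawn, and N7-N2 rises to a triple bond as drawn. Each reaction energy is taken between the separate, relaxed molecules of the two sides; the geometries come from B3LYP-D3(BJ)/def2-SVP and stay the same at both levels; the comparison is of electronic energies in the gas phase. The reaction energy of this step is 20.8 kcal/mol at B3LYP-D3(BJ)/def2-SVP, 14.0 kcal/mol at B3LYP-D3(BJ)/def2-TZVP; that is a shift of -6.8 kcal/mol. Over 274 counted steps of this class, the median shift is -7.1 kcal/mol and eight of ten fall between -7.6 kcal/mol and -6.4 kcal/mol; among those counted, this step lies inside that span. On a further step of the class, the reaction energy at B3LYP-D3(BJ)/def2-TZVP is estimated as the one at B3LYP-D3(BJ)/def2-SVP less 7.1 kcal/mol, with a margin of 0.7 kcal/mol, that span's farthest reach from its median; the margin is on the shift between the two levels alone, not on how accurate either level is. Worked on this step, 20.8 kcal/mol less 7.1 kcal/mol makes 13.7 kcal/mol, where B3LYP-D3(BJ)/def2-TZVP gives 14.0 kcal/mol, a gap of 0.3 kcal/mol, inside the margin.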